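Which groups sit on the atoms that react? The step as drawn is `C[CH:4]=[N+:9]=[N-:3].CC[C:8]#[C:2]C(=O)OC>>CC[C:8]1=[C:2](C(=O)OC)[N:3]=[N:9][C@H:4]1C`. In `C[CH:4]=[N+:9]=[N-:3]`, C4 bears a methyl group and one hydrogen, and N9 stands between C4 and N3. The formal charges are plus on N9 and minus on N3. In `CC[C:8]#[C:2]C(=O)OC`, C8 bears an ethyl group and C2 bears the ester group. The step drawn here, read from left to right, is a 1,3-dipolar cycloaddition of a diazo compound to an alkyne.

What changes can be counted from the drawing. Two bonds form, C4-C8 and N3-C2. C4-N9 drops to a single bond, and the triple bond C8-C2 is drawn as a double bond in the product. The five-membered ring of the product holds C4, N9, N3, C2 and C8.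

How high should the climb be? The structures give no number, so a forecaster has to argue. The forecaster pictured C4 as the nucleophilic end of the dipole. The forecaster reasoned that C8, remote from the ester group, would be the electrophilic site. One would expect the ester group to pull electron density out of the alkyne and to lower the barrier. The methyl group on C4 should help slightly, while the ethyl group on C8 should offset part of that. For the overall change, the forecaster reasoned that pi bonds would give way to new sigma bonds. The lost delocalization of the dipole and the new ring should cost something against that gain. The forecaster concluded that the balance would be strongly downhill.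

A number needs a convention before it means anything. The level is ωB97M-V/def2-TZVP//B3LYP-D3(BJ)/def2-SVP in the gas phase and the energies are given in electronic energy, unless something else is named; a barrier is counted from the separated molecules. The calculation arrives at a barrier in electronic energy above the separated molecules at ωB97M-V/def2-TZVP//B3LYP-D3(BJ)/def2-SVP in the gas phase that comes to 11.2 kcal/mol. The blind forecast of 12.0 kcal/mol for the barrier in electronic energy above the separated molecules at ωB97M-V/def2-TZVP//B3LYP-D3(BJ)/def2-SVP in the gas phase lies 0.8 kcal/mol over the calculated value and counts as a hit.

What happens when the count starts at the complex that the two partners form? From that minimum the climb comes out as a barrier in electronic energy above the complex of the two partners at ωB97M-V/def2-TZVP//B3LYP-D3(BJ)/def2-SVP in the gas phase that comes to 16.1 kcal/mol. How far apart do the two starting points lie with the method that produced the geometries? Counted from the complex of the two partners the barrier in electronic energy at B3LYP-D3(BJ)/def2-SVP in the gas phase is 6.8 kcal/mol higher than counted from the separated molecules. Keep basis-set superposition in mind: with a double-zeta basis, partners that sit close use each other's basis functions, so the complex and the saddle point both come out a few kcal/mol too low relative to the separated molecules.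

A sceptic asks next about the method itself. What happens when the geometries stay and only the energy is evaluated anew? Side by side, the barrier in electronic energy above the separated molecules in the gas phase, always with the saddle point and the minima on both sides as optimised at B3LYP-D3(BJ)/def2-SVP, comes to 8.4 kcal/mol at B3LYP-D3(BJ)/def2-SVP, 10.0 kcal/mol at B3LYP-D3(BJ)/def2-TZVP, 13.2 kcal/mol at ωB97X-D/def2-TZVP and 11.2 kcal/mol at ωB97M-V/def2-TZVP. Taken one at a time, set against B3LYP-D3(BJ)/def2-SVP, B3LYP-D3(BJ)/def2-TZVP//B3LYP-D3(BJ)/def2-SVP raises the barrier, counted from the separated molecules, by 1.6 kcal/mol, both in electronic energy in the gas phase. Next, set against B3LYP-D3(BJ)/def2-SVP, ωB97X-D/def2-TZVP//B3LYP-D3(BJ)/def2-SVP raises the barrier, counted from the separated molecules, by 4.8 kcal/mol, both in electronic energy in the gas phase.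

And the surroundings? Four continuum treatments can be set against the gas phase, two for each solvent. For acetonitrile, going from the gas phase to a conductor-like polarizable continuum model of acetonitrile at B3LYP-D3(BJ)/def2-SVP, in electronic energy, lowers the barrier, counted from the separated molecules, by 1.1 kcal/mol; going from the gas phase to the SMD (solvation model based on density) continuum model of acetonitrile at B3LYP-D3(BJ)/def2-SVP, in electronic energy, moves the barrier, counted from the separated molecules, by 0.9 kcal/mol, which counts as about the same. For toluene, going from the gas phase to a conductor-like polarizable continuum model of toluene at B3LYP-D3(BJ)/def2-SVP, in electronic energy, moves the barrier, counted from the separated molecules, by 0.4 kcal/mol, which counts as about the same; going from the gas phase to the SMD (solvation model based on density) continuum model of toluene at B3LYP-D3(BJ)/def2-SVP, in electronic energy, moves the barrier, counted from the separated molecules, by 0.1 kcal/mol, which counts as about the same.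

Where does the step lead? The double-zeta count has a -51.3 kcal/mol reaction energy in electronic energy between the minima at the two ends of the path at B3LYP-D3(BJ)/def2-SVP in the gas phase. The same two minima show a -56.3 kcal/mol reaction energy in electronic energy between the minima at the two ends of the path at ωB97M-V/def2-TZVP//B3LYP-D3(BJ)/def2-SVP in the gas phase. The separate molecules give a -61.3 kcal/mol reaction energy in electronic energy between the separate, relaxed molecules of the two sides at ωB97M-V/def2-TZVP//B3LYP-D3(BJ)/def2-SVP in the gas phase. On the energy of the whole step, the blind forecast of -45.0 kcal/mol for the reaction energy in electronic energy between the separate, relaxed molecules of the two sides at ωB97M-V/def2-TZVP//B3LYP-D3(BJ)/def2-SVP in the gas phase lies 16.3 kcal/mol over the calculated value.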